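I look at the two molecules as drawn, the nitrone `CC(=O)/[CH:3]=[N+:1](/C)[O-:9]` and the alkyne `CCOC(=O)C[C:2]#[CH:4]`. C3 carries a hydrogen and an acetyl group, and a double bond joins it to N1. N1 carries a methyl group and O9, with a formal positive charge on N1 and a formal negative charge on O9. In the alkyne, C4 is the terminal carbon and carries a hydrogen. C2 is the inner carbon, and a methylene group links it to the ester group.

I mark the reacting ends. The nitrone offers C3 and O9, and the alkyne offers C2 and C4. Two pairings exist, and I write both down.

The substituted carbon at oxygen path is `CC(=O)/[CH:3]=[N+:1](/C)[O-:9].CCOC(=O)C[C:2]#[CH:4]>>CCOC(=O)C[C:2]1=[CH:4][C@H:3](C(C)=O)[N:1](C)[O:9]1`. Here C3-C4 forms and O9-C2 forms. On the drawing, C3-N1 drops to a single bond and C4-C2 drops to a double bond. The product is `CCOC(=O)C[C:2]1=[CH:4][C@H:3](C(C)=O)[N:1](C)[O:9]1`, a ring of five atoms with O9 bonded to C2.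

The substituted carbon at carbon path is `CC(=O)/[CH:3]=[N+:1](/C)[O-:9].CCOC(=O)C[C:2]#[CH:4]>>CCOC(=O)C[C:2]1=[CH:4][O:9][N:1](C)[C@@H:3]1C(C)=O`. Here C3-C2 forms and O9-C4 forms. The product is `CCOC(=O)C[C:2]1=[CH:4][O:9][N:1](C)[C@@H:3]1C(C)=O`, again a ring of five atoms, now with C3 bonded to C2. The carbon bearing the acetyl group and the carbon bearing the methylene arm are neighbours in this ring.

That is the fork, and I have four questions. How long are the new bonds at each transition state? How far has each one come? How high is each barrier? Can I name one path over the other?

I take the substituted carbon at oxygen path now. At its transition state the reacting atoms form a ring of five atoms. The acetyl carbonyl is s-trans, with its oxygen on the side of its bond to C3 away from the double bond C3-N1. The optimised structure has 2.15 Å for C3-C4 and 2.09 Å for O9-C2 at the transition state of the substituted carbon at oxygen path.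

Next I want the progress of each bond, and I fix the scale: the bond orders are of Wiberg's kind, in the IAO basis, at B3LYP-D3(BJ)/def2-SVP. On that scale, C3-C4 has covered 36% of the way to its product bond order at the transition state of the substituted carbon at oxygen path, and O9-C2 has covered 30% of the way to its product bond order.

I move to the substituted carbon at carbon path. Its reacting atoms also form a ring of five atoms, and the acetyl carbonyl is s-trans here too. This saddle point shows 2.21 Å for C3-C2 and 2.01 Å for O9-C4 at the transition state of the substituted carbon at carbon path. On the same scale, C3-C2 has covered 32% of the way to its product bond order, and O9-C4 has covered 35% of the way to its product bond order.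

Now the energies. Both paths start from the same two molecules, and I state the convention once: unless the sentence names something else, read every energy as electronic energy at ωB97M-V/def2-TZVP on geometries from B3LYP-D3(BJ)/def2-SVP in the gas phase and every barrier as measured from the separated molecules.

How high is each barrier? In the calculation, the barrier in electronic energy above the separated molecules at ωB97M-V/def2-TZVP//B3LYP-D3(BJ)/def2-SVP in the gas phase on the substituted carbon at oxygen path, 8.4 kcal/mol, and that on the substituted carbon at carbon path, 8.4 kcal/mol, are about the same. I write the gap down as well: the barrier in electronic energy above the separated molecules at ωB97M-V/def2-TZVP//B3LYP-D3(BJ)/def2-SVP in the gas phase of the substituted carbon at carbon path and that of the substituted carbon at oxygen path lie 0.0 kcal/mol apart, which counts as about the same.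

Can I name one path? My answer comes straight from these barriers: the substituted carbon at oxygen path and the substituted carbon at carbon path lie too close to name a winner.

I turn to the transition states themselves. Where do they stand along the way from the two molecules to the ring? The transition state is early in both paths.

How are the two new bonds balanced on the substituted carbon at carbon path? O9-C4 and C3-C2 are about equally far along at the transition state of the substituted carbon at carbon path.

Where do the two rings end up in energy? I compare the two products with the starting molecules, and the reaction energy in electronic energy between the separate, relaxed molecules of the two sides at ωB97M-V/def2-TZVP//B3LYP-D3(BJ)/def2-SVP in the gas phase on the substituted carbon at oxygen path, -53.4 kcal/mol, and that on the substituted carbon at carbon path, -53.1 kcal/mol, are about the same.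

One pair of barriers remains, from the level that supplied the geometries. I set it down as the last entry: the barrier in electronic energy above the separated molecules at B3LYP-D3(BJ)/def2-SVP in the gas phase on the substituted carbon at oxygen path, 4.3 kcal/mol, and that on the substituted carbon at carbon path, 3.8 kcal/mol, are about the same.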